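Read the drawing for the groups on and beside the reacting atoms: `C/[CH:4]=[CH:1]/[CH:8]=[CH2:7].O=C1C=C(F)C(=O)[CH:9]=[CH:6]1>>C[C@@H:4]1[CH:1]=[CH:8][CH2:7][C@H:6]2C(=O)C=C(F)C(=O)[C@@H:9]12`. The step drawn here, read from left to right, is a Diels-Alder reaction. The four reacting carbons of the diene `[CH2:7]=[CH:8]/[CH:1]=[CH:4]/C` run C4, C1, C8, C7. A methyl group sits on C4, and the chain is drawn trans across the double bond C1-C4. C7 is an open methylene end, and C1 and C8 each carry one hydrogen. The partner `O=C1[CH:6]=[CH:9]C(=O)C(F)=C1` is a fluorinated benzoquinone: a six-membered ring with two carbonyl groups opposite each other and two ring double bonds. The double bond that reacts is C6-C9. C6 and C9 each hold one hydrogen, and each is bonded to a carbonyl carbon. The fluorine stands on the other ring double bond, on the carbon bonded to the carbonyl carbon beside C9. The two reacting carbons of the quinone therefore differ: the carbonyl group beside C9 leads on to the fluorine-bearing carbon, and the one beside C6 leads on to a carbon bearing hydrogen. Two bonds form, C7-C6 and C4-C9, so the methyl-bearing end of the diene joins the ring carbon on the fluorine side. In the same step, C1-C4 and C7-C8 each drop to a single bond, C8-C1 rises to a double bond, and C6-C9 drops to a single bond. At the saddle point the reacting atoms form a ring of six atoms, and the transition state is exo. The product has a new six-membered carbon ring fused to the old one at C6 and C9, each of which now bears a hydrogen and three carbons; C4 bears the methyl group and a hydrogen, and C7 has become a methylene group within the ring. Both barriers are electronic energies in the gas phase, counted from the separated molecules, on geometries from B3LYP-D3(BJ)/def2-SVP. The barrier of this step: 6.3 kcal/mol at B3LYP-D3(BJ)/def2-SVP; 10.4 kcal/mol at B3LYP-D3(BJ)/def2-TZVP; the move, +4.1 kcal/mol. Over 3,831 steps of the class, computed alike, that change has a median of +4.1 kcal/mol; its middle eight tenths run from +3.3 kcal/mol to +5.1 kcal/mol: this step lies inside that span. The barrier at B3LYP-D3(BJ)/def2-SVP with the class's median added came within 1.0 kcal/mol of the barrier at B3LYP-D3(BJ)/def2-TZVP in eight of ten or more of these steps: allow for as much on a next step of the class. Tried on this step: 10.4 kcal/mol expected, 10.4 kcal/mol found at B3LYP-D3(BJ)/def2-TZVP: off by 0.0 kcal/mol, inside the allowance.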